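How far have the two new ring bonds come at the transition state of the step `COC(=O)C[C:9]#[N+:7][S-:4].FC(F)(F)[N:1]=[CH2:2]>>COC(=O)C[C:9]1=[N:7][S:4][N:1](C(F)(F)F)[CH2:2]1`? The step drawn here, read from left to right, is a 1,3-dipolar cycloaddition of a nitrile sulfide to an imine. This way round is one of two ways in which these two partners could add; calculation alone does not settle which way such partners take in an experiment. In the drawn structures, partner A is `COC(=O)C[C:9]#[N+:7][S-:4]`, which bears S4, N7 and C9, and partner B is `[CH2:2]=[N:1]C(F)(F)F`, which bears N1 and C2.

In partner A, C9 carries a triple bond to N7, and N7 carries S4, with a formal plus charge on N7 and a formal minus charge on S4. A methylene group links C9 to the ester group. In partner B, a double bond joins N1 to C2; N1 bears the trifluoromethyl group, and C2 is a methylene end. The ester group thus stands one carbon away from a reacting atom, while the trifluoromethyl group sits directly on one. C9-C2 is a new bond, and so is S4-N1. C9-N7 drops to a double bond, and C2-N1 drops to a single bond. The product holds a five-membered ring of two carbons, two nitrogens and one sulfur, and it carries no formal charges.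

Several questions are open at this stage. In how many stages does the path run? Where between its two ends does the transition state lie? Which partner gives electrons, and what does it cost to bend each partner into shape? How high is the barrier, and where does the step end?

By bond order is meant the Wiberg bond order in the IAO basis, by charge the IAO charge, at B3LYP-D3(BJ)/def2-SVP. The optimised structure of the transition state has lengths of 2.08 Å for C9-C2 and 2.68 Å for S4-N1 at the transition state. The finished ring has C9-C2 at 1.53 Å at the product end of the path and S4-N1 at 1.77 Å. The two forming bonds carry a C9-C2 bond order of 0.37 at the transition state and an S4-N1 bond order of 0.23. The multiple bonds of the two partners stand at a C9-N7 bond order of 2.08 and a C2-N1 bond order of 1.57. In terms of progress, C9-C2 has made 38% of its change in bond order, and S4-N1 has made 25% of its change in bond order. Across both bonds, on average the two forming bonds stand at 31% of their change in bond order. The transition state is early, and along the path the bonds change in one stage. The saddle point has a single imaginary frequency of 357i cm-1, and C9-C2 makes up 86% of the stretching of the two forming bonds in the imaginary mode.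

Energies now enter. The setting, unless another is named: free energy (harmonic, 1 M), ωB97M-V/def2-TZVP//B3LYP-D3(BJ)/def2-SVP, the gas phase, with a barrier measured from the complex of the two partners. Which partner gives electrons? The gap from the HOMO of partner A to the LUMO of partner B at B3LYP-D3(BJ)/def2-SVP, 4.2 eV, is smaller than the gap from the HOMO of partner B to the LUMO of partner A at B3LYP-D3(BJ)/def2-SVP, 7.8 eV, and partner A has given up 0.19 e of charge at the transition state. What does the bending of each partner cost? The electronic distortion energy of partner B at B3LYP-D3(BJ)/def2-SVP in the gas phase, 7.3 kcal/mol, is smaller than that of partner A, 16.6 kcal/mol. Set against this cost is an electronic interaction energy of -20.0 kcal/mol between the two distorted partners at the transition state at B3LYP-D3(BJ)/def2-SVP in the gas phase. For the whole step, the calculation finds a barrier that comes to 18.8 kcal/mol in free energy (harmonic, 1 M) above the complex of the two partners at ωB97M-V/def2-TZVP//B3LYP-D3(BJ)/def2-SVP in the gas phase. The path closes with a reaction energy of -31.3 kcal/mol in free energy (harmonic, 1 M) between the minima at the two ends of the path at ωB97M-V/def2-TZVP//B3LYP-D3(BJ)/def2-SVP in the gas phase.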